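`[CH:7]#[N+:8][CH2-:1].O=C1OC[CH:6]=[CH:2]1>>O=C1OC[C@H:6]2[CH2:1][N:8]=[CH:7][C@@H:2]12`

`CC[C:7]#[N+:8][CH2-:1].O=C1OC[CH:6]=[CH:2]1>>CC[C:7]1=[N:8][CH2:1][C@H:6]2COC(=O)[C@@H:2]12`

The pair shown is made of two reactions of a single class: each time, from left to right as drawn, a 1,3-dipolar cycloaddition of a nitrile ylide to an alkene.

Same in both members: the alkene partner, a five-membered lactone ring with C2 and C6 joined by the ring double bond, C2 bonded to the carbonyl carbon and C6 to the ring methylene. Each left-hand side holds that molecule and a nitrile ylide as separate species, the ylide being a chain of C7, N8 and C1 with a positive formal charge on N8 and a negative one on C1. Each right-hand side is a single neutral molecule: the lactone ring fused to a new five-membered ring of C1, N8, C7, C2 and C6. Two bonds form, C7-C2 and C1-C6. No bond breaks as drawn. C2-C6 drops to a single bond, and the carbon-nitrogen triple bond of the ylide appears as a carbon-nitrogen double bond in the new ring. The hydrogen member, drawn first, has a hydrogen on C7; the ethyl member, drawn second, has an ethyl group there. The changed group sits directly on C7, an atom whose bonds change, on both sides: at the end of the triple bond on the left, and on the right on the double-bonded carbon that also holds the new bond to C2.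

Structures are not part of the comparison: reactants and products are the gas-phase ones in both media; a reaction energy is, for both members, the difference between the separate, relaxed molecules of the two sides, left-hand side subtracted from right-hand side; what is compared throughout is the electronic reaction energy at B3LYP-D3(BJ)/def2-SVP; reaction energies are ranked with their signs, the more negative being the lower, and not ranked at 1.0 kcal/mol or less apart.

In the gas phase the reaction energy of the hydrogen member is -67.4 kcal/mol and that of the ethyl member -70.6 kcal/mol; the ethyl member's reaction energy is the lower of the two, by 3.2 kcal/mol.

For the reaction energy in a conductor-like polarizable continuum model of toluene the calculation returns -66.7 kcal/mol for the hydrogen member and -69.7 kcal/mol for the ethyl member; the two differ by 3.0 kcal/mol, with the ethyl member the lower.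

The difference, the ethyl member's reaction energy less the hydrogen member's, is itself a reaction energy: that of a formal exchange, the ethyl member's reaction run forwards and the hydrogen member's run backwards.

The step from the gas phase to the conductor-like model of toluene changes the reaction energy of the hydrogen member by +0.7 kcal/mol and that of the ethyl member by +0.9 kcal/mol: the difference goes from -3.2 kcal/mol to -3.0 kcal/mol, a change of 0.2 kcal/mol.

The count for this class covers 328 pairs built from 315 reactions: by size, reaction energies shift by 0.3 kcal/mol in the median and differences change by 0.2 kcal/mol; eight in ten differences change by no more than 0.3 kcal/mol; 225 pairs can be ranked in the gas phase, and in the conductor-like model of toluene the ranking is unchanged in 220, reversed in none and lost, as too close, in 5; this pair was itself counted for the class.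

If a pair is a new one of this class, carry the difference in the gas phase over unchanged; eight times out of ten the difference in the conductor-like model of toluene lies within 0.3 kcal/mol of that; of the 225 ranked pairs the ranking survives in 220; one reaction energy alone shifts by 0.3 kcal/mol in the median, more than the 0.2 kcal/mol of a difference but short of double; what is measured is the change of medium, not the error of the continuum model.

This pair's own difference changes by 0.2 kcal/mol between the two settings, within the rule's 0.3 kcal/mol; and the ethyl member keeps the lower reaction energy from the gas phase to the conductor-like model of toluene.

How often such an estimate holds was counted on some computed cases of the class; for further cases it may hold less often.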